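What came to the forecaster's mind on seeing `O=[N+]([c:2]1[cH:8][c:1](c(O/N=[N+](/N2CCN(CCC2)C(=O)OCC)[O-])cc1)C#N)[O-].F[C:5](F)F>>N(=[N+](/[O-])N1CCCN(CC1)C(=O)OCC)/OC1[C:1]([C@@H:8]([C:5](F)(F)F)[C:2]([N+]([O-])=O)=CC=1)C#N`? It thought of the trifluoromethyl radical attacking a ring carbon that carries hydrogen. It expected the unpaired electron of the adduct to spread over C1, C2 and the ring carbon para to C8.

In kind, the step is an addition of a small carbon radical to a ring carbon of a six-membered aromatic ring.

What do the drawn structures show? C8-C5 forms, and C8 stands between C1, which bears the cyano group, and C2, which bears the nitro group. C8-C1 and C2-C8 each drop to a single bond in the drawn product.

How high should the barrier be? The forecaster reasoned that the ring's lost aromatic character would be the main cost. It expected the cyano and nitro groups to delocalize the radical and so lower the barrier somewhat. It thought that the polar effect would work the other way. The trifluoromethyl radical should be strongly electrophilic and C8 should be one of the most electron-poor ring positions, so charge-transfer help should be weak. The forecaster concluded that these two influences should largely offset each other.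

How long should the forming bond be at the saddle point? The forecaster reasoned that a very reactive radical and a strong new bond should make the transition state early. It expected C8-C5 to be long there, well beyond its length in the product.

What does the calculation say about the energy? For the numbers, barriers start from the isolated molecules, in gas-phase electronic energy. OrbMol v2 (a neural network potential) provided both geometries and energies. The step carries a -24.1 kcal/mol reaction energy between the separate, relaxed molecules of the two sides. Attack at C8 comes with a barrier of 3.0 kcal/mol. The blind guess of 5.5 kcal/mol for the barrier came out 2.5 kcal/mol too high. A single initial conformer stands behind the barrier.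

And the geometry? The first ring bond on the list shows C8-C1 of length 1.40 Å at the reactant end of the path, a C8-C1 distance of 1.42 Å at the saddle point and a C8-C1 distance of 1.51 Å at the product end of the path. Beside it stand a C2-C8 distance of 1.37 Å in the path's first minimum, a C2-C8 distance of 1.40 Å at the saddle point and a C2-C8 distance of 1.49 Å at the product end of the path. The new bond comes out with C8-C5 of length 1.55 Å in the path's last minimum and a C8-C5 distance of 2.22 Å in the transition state. The guess of 2.30 Å for C8-C5 was 0.08 Å too long. The potential was fitted to ωB97M-V/def2-TZVPD. To match DFT on like steps, the energy of the separated reactants was raised by four tenths of a kcal/mol.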